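Exam question: what happens to the bonds when the amine borane `[BH3-][NH2+]CCC` meets the carbonyl compound `CC(C)(Br)C=O`, and how high is the barrier on the way?

The reaction as drawn is `CCC[NH2+:4][BH3-:9].CC(C)(Br)[CH:5]=[O:8]>>CCC[NH:4][BH2:9].CC(C)(Br)[CH2:5][OH:8]`. As drawn, from left to right, this step is a transfer of two hydrogens from an amine borane to a carbonyl group.

The answer starts at the reactant end of the path. In the amine borane, N4 carries a propyl chain and two hydrogens, one of them H4. It has a formal positive charge and is bonded to B9. B9 has a formal negative charge and carries three hydrogens, one of them H9. In the carbonyl compound, C5 carries one hydrogen, is double-bonded to O8, and is joined to a carbon that bears bromine and two methyl groups. The drawing takes H4 from N4 to O8 and H9 from B9 to C5. So two bonds form, H4-O8 and H9-C5, and two break, H4-N4 and B9-H9. C5-O8 drops to a single bond. The products as drawn are `[BH2:9][NH:4]CCC` and `CC(C)(Br)[CH2:5][OH:8]`. In the second of these, O8 carries the former H4 and C5 carries the former H9.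

Energies and bond orders enter the answer here. Unless the sentence names something else, read every energy as electronic energy at B3LYP-D3(BJ)/def2-SVP in the gas phase and every barrier as measured from the complex of the two partners. The bond orders are of Wiberg's kind, in the IAO basis.

The atoms to look at are H4 and H9, each with its bond to the old neighbour and its distance to the new one. Once 2% of the stretch of the path in which the bonds change lies behind, the electronic energy at B3LYP-D3(BJ)/def2-SVP in the gas phase has come to 3.4 kcal/mol above the complex of the two partners; H4-O8 measures 1.77 Å (bond order 0.07), H9-C5 measures 2.02 Å (0.08), H4-N4 measures 1.03 Å (0.82), B9-H9 measures 1.23 Å (0.88).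

Where on the path does the transition state lie? The transition state is reached at 37% of the stretch of the path in which the bonds change. How high does it stand? The climb comes out as a barrier of 6.6 kcal/mol above the complex of the two partners, in electronic energy at B3LYP-D3(BJ)/def2-SVP in the gas phase. Beside it stands a barrier of 10.8 kcal/mol above the complex of the two partners, in electronic energy at ωB97M-V/def2-TZVP//B3LYP-D3(BJ)/def2-SVP in the gas phase.

How far have the bond changes come at that saddle point? Judged by how far the bond changes have come at the transition state, 33% on average (under 40% early, over 60% late), the transition state is early; the per cent of the stretch says where it lies on the way, which is another measure. Which of the two new bonds, H4-O8 or H9-C5, has come further there? At the transition state, H4-O8 is less advanced than H9-C5. And how do the two bonds at H9, B9-H9 and H9-C5, compare there? B9-H9 and H9-C5 are about equally far along at the transition state. Do the two bonds at H4, H4-O8 and H4-N4, change together or one after the other? Along the path H4-O8 and H4-N4 change together. The path has a single stage.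

The next atoms to look at are N4 and B9, with the bonds H4-N4 and B9-H9. Once 50% of the stretch of the path in which the bonds change lies behind, the electronic energy at B3LYP-D3(BJ)/def2-SVP in the gas phase has come to 0.7 kcal/mol above the complex of the two partners; H4-O8 measures 1.11 Å (bond order 0.57), H9-C5 measures 1.18 Å (0.69), H4-N4 measures 1.40 Å (0.31), B9-H9 measures 1.53 Å (0.25).

At 50% of that stretch the path is not yet at its end: the energy there lies 21.1 kcal/mol above the minimum at the product end of the path. The calculation finds a reaction energy that comes to -20.4 kcal/mol between the minima at the two ends of the path, in electronic energy at B3LYP-D3(BJ)/def2-SVP in the gas phase.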